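Bonds to make and break in `c1ccc([NH2+:9][BH3-:7])cc1.C/[CH:8]=[N:5]/C>>c1ccc([NH:9][BH2:7])cc1.C[CH2:8][NH:5]C`: H9-N5 and H7-C8 form, H9-N9 and B7-H7 break. The step drawn here, read from left to right, is a transfer of two hydrogens from an amine borane to an imine.

Now who is who, for when I come back to this. The amine borane is `c1ccc([NH2+:9][BH3-:7])cc1`. N9 has four bonds: one to a phenyl ring, one to B7, one to H9 and one to a further hydrogen that stays put. B7 has N9 and three hydrogens, and H7 is one of those three. There is no carbon group on boron at all. The drawing puts a formal plus on N9 and a formal minus on B7.

The imine is `C/[CH:8]=[N:5]/C`. C8 carries a methyl group and one hydrogen and is doubly bonded to N5. N5 carries a methyl group and no hydrogen. This molecule has no formal charges.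

The account of the step, atom by atom. H9 goes from N9 to N5, so that hydrogen stays on nitrogen, going from one nitrogen to another. H7 goes from B7 to C8, so that hydrogen goes from boron to carbon. The two atoms giving up hydrogen are bonded to each other, and so are the two atoms taking it up. C8-N5 drops to a single bond. B7-N9 is drawn as a single line on both sides of the arrow, so the drawing alone says nothing of any change there.

The products as drawn: `c1ccc([NH:9][BH2:7])cc1` has N9 with its phenyl ring, one hydrogen and B7, and B7 with two hydrogens and N9, so boron now has three bonds. Neither atom has a formal charge any more. The other product, `C[CH2:8][NH:5]C`, is a secondary amine: N5 has its methyl group, the former H9 and C8, and C8 has its methyl group, its original hydrogen and the former H7.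

Untouched by the step: the phenyl ring with its six carbons, both methyl groups, the hydrogen that stays on N9, and the two hydrogens that stay on B7. None of these has a bond on the list of changes.

At B3LYP-D3(BJ)/def2-SVP in the gas phase: electronic energies, counted from the complex of the two partners; a bond's progress is the share made of its change in Wiberg bond order between the path's two ends. 18.4 kcal/mol is the barrier, -22.0 kcal/mol the reaction energy. At the saddle point H9-N5 measures 1.13 Å (bond order 0.64), H7-C8 measures 2.07 Å (bond order 0.10), H9-N9 measures 1.55 Å (bond order 0.25) and B7-H7 measures 1.28 Å (bond order 0.84). 39%: so far, on the mean, the four forming and breaking bonds have come at the saddle point; over 36 steps of the class, computed alike, the median is 38%, and the middle eight tenths run from 36% to 41%: this step lies inside that span. Of these steps the half with a reaction energy of -19.1 kcal/mol or under has its saddle points at a median of 38%, the other half at 38%: in this class the two halves do not part clearly; this step is of the more downhill half. Its class beside two others computed alike, in the order of their median reaction energies; each gives that median and the median of how far the bonds have come at the saddle points: a 1,3-dipolar cycloaddition of a nitrile sulfide to an alkene, 410 steps: -33.6 kcal/mol, 27%; this step's class, 36 steps: -19.1 kcal/mol, 38%; an electrocyclic ring opening of a cyclobutene, 210 steps: -9.5 kcal/mol, 45%. At the more reliable ωB97M-V/def2-TZVP the median reaction energy for the 1,3-dipolar cycloaddition of a nitrile sulfide to an alkene would be about -44 kcal/mol in place of -33.6 kcal/mol.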